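In `CCOC(=O)[CH2:4][C:7](=O)[CH:5]=[N+:8]=[N-:6]` the diazo carbon C5 carries one hydrogen and the terminal dinitrogen unit N8-N6, and it is joined to the ketone carbon C7. On the other side of C7 sits the methylene carbon C4, which in turn bears the ethyl ester group. The products are the ketene `CCOC(=O)[CH2:4][CH:5]=[C:7]=O` and dinitrogen, `[N:8]#[N:6]`. Reading one side against the other, C5-N8 breaks, C4-C7 breaks and C4-C5 forms, so the methylene carbon moves from the ketone carbon to its neighbour while C7 becomes the central carbon of the ketene.

The forecaster pictured all of this happening in one motion. It reasoned that the adjacent ketone stabilizes the diazo carbon, so that the molecule should be reluctant to release dinitrogen. The forecaster judged a primary carbon bearing an ester to be a somewhat poorer migrating group than a plain alkyl, which would add to the climb. Avoiding a free carbene and the quality of dinitrogen as a leaving fragment were expected to keep the climb within thermal reach. For the energy balance the forecaster argued that the new nitrogen-nitrogen triple bond would outweigh the lost carbon-nitrogen bond, and it thought that the conjugation present in the reactant would trim the release.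

A word on convention comes before the numbers: energies are given in electronic energy at ωB97M-V/def2-TZVP//B3LYP-D3(BJ)/def2-SVP in the gas phase, unless something else is named, and a barrier is counted from the reactant at its lowest located minimum. For the saddle point the calculation finds a 37.1 kcal/mol barrier in electronic energy above the reactant at its lowest located minimum at ωB97M-V/def2-TZVP//B3LYP-D3(BJ)/def2-SVP in the gas phase. The blind forecast of 30.0 kcal/mol for the barrier in electronic energy above the reactant at its lowest located minimum at ωB97M-V/def2-TZVP//B3LYP-D3(BJ)/def2-SVP in the gas phase came out 7.1 kcal/mol too low. On the balance of the two sides, the blind forecast of -32.0 kcal/mol for the reaction energy in electronic energy between the separate, relaxed molecules of the two sides at ωB97M-V/def2-TZVP//B3LYP-D3(BJ)/def2-SVP in the gas phase came out 0.8 kcal/mol too high, which counts as a hit.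

The same saddle point can be quoted in other kinds of energy. As a first correction, going from electronic energy to electronic energy with zero-point energy at B3LYP-D3(BJ)/def2-SVP in the gas phase lowers the barrier, counted from the reactant at its lowest located minimum, by 3.9 kcal/mol. With the thermal terms included, going from electronic energy to enthalpy at B3LYP-D3(BJ)/def2-SVP in the gas phase lowers the barrier, counted from the reactant at its lowest located minimum, by 3.1 kcal/mol. Once the entropy enters, going from electronic energy to free energy (harmonic, 1 atm) at B3LYP-D3(BJ)/def2-SVP in the gas phase lowers the barrier, counted from the reactant at its lowest located minimum, by 5.5 kcal/mol. The treatment of low modes after Grimme places the entropy of each vibration between that of a harmonic oscillator and that of a free rotor, closer to the rotor the softer the vibration, while zero-point energy and enthalpy stay harmonic. In that treatment, going from electronic energy to free energy (low modes after Grimme, 1 atm) at B3LYP-D3(BJ)/def2-SVP in the gas phase lowers the barrier, counted from the reactant at its lowest located minimum, by 5.0 kcal/mol. At the other standard state the computed value is a 32.2 kcal/mol barrier in free energy (low modes after Grimme, 1 M) above the reactant at its lowest located minimum at ωB97M-V/def2-TZVP//B3LYP-D3(BJ)/def2-SVP in the gas phase. The starting point of the count can also be taken on the path itself, which gives a 37.1 kcal/mol barrier in electronic energy above the minimum at the reactant end of the path at ωB97M-V/def2-TZVP//B3LYP-D3(BJ)/def2-SVP in the gas phase.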